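I start at the reactant end, where every bond still stands as drawn. Two molecules lie in front of me. One is `C[N:5]=[C:9]=[N:8]c1cccnc1`. The other is `[O:10]=[CH:1][OH:3]`. I read the first one atom by atom. C9 is the carbon in the middle, with a double bond to N5 on one side and a double bond to N8 on the other. N5 carries a methyl group. N8 carries the pyridyl ring. Now the second molecule. C1 holds a hydrogen, a double bond to O10 and a single bond to O3. H3 sits on O3.

Next I read the target: `C/[N:5]=[C:9](/[NH:8]c1cccnc1)[O:10][CH:1]=[O:3]`. I compare it with the start. The former H3 is now on N8. O10 is now bonded to C9. As drawn, from left to right, this step is an addition of a carboxylic acid to a carbodiimide over a ring of six, giving the O-acylisourea.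

So I write down the changes. N8-H3 forms. C9-O10 forms. O3-H3 breaks. That makes two new bonds and one lost bond. The drawing asks for further changes: N8-C9 drops to a single bond, O10-C1 drops to a single bond, and C1-O3 rises to a double bond. I commit to that list and take my questions as the path brings them.

Now I fix my terms for the numbers. Unless something else is named, barriers are counted from the complex of the two partners and given in electronic energy, in the gas phase, at B3LYP-D3(BJ)/def2-SVP. Bond orders are Wiberg bond orders in the IAO basis and charges are IAO charges.

I walk the path from the reactant end. The atoms to watch are H3, N8, O3, C9 and O10. The point at 1% of the stretch of the path in which the bonds change has an electronic energy at B3LYP-D3(BJ)/def2-SVP in the gas phase of 4.5 kcal/mol above the complex of the two partners, with 1.66 Å for N8-H3 (bond order 0.16), 2.49 Å for C9-O10 (0.03), 1.01 Å for O3-H3 (0.69).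

I keep walking. Where on the path does the transition state lie? 47% of the stretch of the path in which the bonds change lies before the transition state. How high is it? The calculation gives a 15.4 kcal/mol barrier at B3LYP-D3(BJ)/def2-SVP in the gas phase, in electronic energy, above the complex of the two partners. Next to it I set a 17.5 kcal/mol barrier at ωB97M-V/def2-TZVP//B3LYP-D3(BJ)/def2-SVP in the gas phase, in electronic energy, above the complex of the two partners. How far have the bond changes come at that saddle point? Judged by how far the bond changes have come at the transition state, 46% on average (under 40% early, over 60% late), the transition state is central; the per cent of the stretch says where it lies on the way, which is another measure.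

H3 is the atom that changes partners, from O3 to N8. Do O3-H3 and N8-H3 change together, or one after the other? Along the path O3-H3 and N8-H3 change together. And how do those two stand against each other at the transition state? O3-H3 and N8-H3 are about equally far along at the transition state. I still have to place the new bond at O10. Is N8-H3 or C9-O10 further along at the transition state? N8-H3 is further along than C9-O10 at the transition state. And O3-H3 against C9-O10? At the transition state, O3-H3 is further along than C9-O10.

I walk on past the transition state. I look again at H3 and at O10. The point at 50% of the stretch of the path in which the bonds change has an electronic energy at B3LYP-D3(BJ)/def2-SVP in the gas phase of 15.2 kcal/mol above the complex of the two partners, with 1.14 Å for N8-H3 (bond order 0.57), 2.04 Å for C9-O10 (0.29), 1.36 Å for O3-H3 (0.29). From the point at 50% of that stretch the energy has 20.6 kcal/mol yet to fall to the minimum at the product end of the path. For the whole step I write down a reaction energy of -5.4 kcal/mol at B3LYP-D3(BJ)/def2-SVP in the gas phase, in electronic energy, between the minima at the two ends of the path.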